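Look at the board with me and read the drawing slowly: `CN(C)[C:5]([O:2][CH2:3][C:8](c1ccccc1)=[CH2:6])=[S:1]>>CN(C)[C:5](=[O:2])[S:1][CH2:6][C:8](c1ccccc1)=[CH2:3]`.

The forecaster's first thought was that a large, soft atom like sulfur should reach its new partner across a long contact.

The step drawn here, read from left to right, is a concerted [3,3] rearrangement of an O-allylic thiono compound to the S-allylic thiolo compound.

What can you read off the drawing yourself? S1 is double-bonded to C5. C5 also carries O2 and the dimethylamino group. O2 is joined to C3, C3 is joined to C8, and C8 carries the phenyl ring and a double bond to C6. On the way to the product, S1-C6 forms and O2-C3 breaks. C5-O2 rises to a double bond and S1-C5 drops to a single bond. C3-C8 rises to a double bond and C8-C6 drops to a single bond.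

Now suppose you had only this drawing. How stretched would the old bond be at the transition state, and how long would the new contact be? The forecaster expected O2-C3 to be stretched by a moderate amount only. The forecaster pictured bond breaking to oxygen as moderately advanced and bond formation to sulfur as barely begun. The forecaster reasoned that a carbon-oxygen double bond would be gained at the expense of a carbon-sulfur double bond, so the step should release energy. The forecaster argued that the transition state should therefore lie toward the reactant side.

And what would set the height of the barrier? The forecaster thought that the dimethylamino group on C5 would make the sulfur nucleophilic and loosen the oxygen-carbon bond. It reasoned that this would lower the barrier. It expected the phenyl group on C8 to lend the transition state slight stabilization. The forecaster concluded with one barrier, one length for each of the two bonds and an early transition state.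

Now you can open the calculation. How high is the climb? Unless something else is named, an energy here is an electronic energy at ωB97M-V/def2-TZVP on geometries from B3LYP-D3(BJ)/def2-SVP in the gas phase, and a barrier is counted from the reactant at its lowest located minimum. For this step the calculation gives a 32.9 kcal/mol barrier in electronic energy above the reactant at its lowest located minimum at ωB97M-V/def2-TZVP//B3LYP-D3(BJ)/def2-SVP in the gas phase. The blind forecast of 26.5 kcal/mol for the barrier in electronic energy above the reactant at its lowest located minimum at ωB97M-V/def2-TZVP//B3LYP-D3(BJ)/def2-SVP in the gas phase came out 6.4 kcal/mol too low.

What about the step from end to end? Between the two sides you have a reaction energy of -13.0 kcal/mol in electronic energy between the separate, relaxed molecules of the two sides at ωB97M-V/def2-TZVP//B3LYP-D3(BJ)/def2-SVP in the gas phase.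

Turn next to the geometry. Along the path the bonds change in one stage. The ring of six reacting atoms is a chair: at the saddle point they lie roughly as in the chair form of cyclohexane, and the boat form is the one they avoid.

How long is the forming bond? For this bond the optimised structures hold an S1-C6 distance of 1.84 Å at the product end of the path and an S1-C6 distance of 2.55 Å at the transition state. The forecast of 2.55 Å for S1-C6 came out exactly right, which counts as a hit.

And the breaking bond? Here you have an O2-C3 distance of 1.43 Å at the reactant end of the path and an O2-C3 distance of 1.87 Å at the transition state. The forecast of 2.05 Å for O2-C3 came out 0.18 Å too long.

Lengths are one measure, and the electrons give you another. Bond orders are Wiberg bond orders in the IAO basis and charges are IAO charges, at B3LYP-D3(BJ)/def2-SVP. Where does the charge sit on the two heteroatoms? The calculation has S1 with a charge of -0.30 e at the reactant end of the path and O2 with a charge of -0.33 e. The transition state has S1 with a charge of -0.23 e at the transition state and O2 with a charge of -0.43 e.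

Now walk around the ring. The two bonds that appear and disappear show a bond order of 0.33 for S1-C6 and a bond order of 0.45 for O2-C3. On the heteroatom side you find a bond order of 1.33 for C5-O2 and a bond order of 1.27 for S1-C5. On the carbon side you find a bond order of 1.30 for C3-C8 and a bond order of 1.50 for C8-C6.

So how far along is the step? S1-C6 has covered 34% of the way to its product bond order, and O2-C3 has covered 51% of the way to its product bond order. The two forming and breaking bonds have made 42% of their change in bond order on average, with a synchronicity of 0.80 at the transition state. The blind forecast that the transition state would be early does not hold: the transition state is central.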